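We start from the groups on the reacting atoms, and here is the drawing: `CCC[C:7]#[N+:2][S-:4].CS(=O)(=O)[C:8]#[N:6]>>CCC[c:7]1[n:2][s:4][c:8](S(C)(=O)=O)[n:6]1`. A propyl chain sits on C7, which is triple-bonded to N2. N2 carries a formal positive charge and is joined to S4, which carries a formal negative charge. A methylsulfonyl group sits on C8 through its sulfur, and C8 is triple-bonded to N6. Partner A is `CCC[C:7]#[N+:2][S-:4]`, which bears N2, S4 and C7, and partner B is `CS(=O)(=O)[C:8]#[N:6]`, which bears N6 and C8. The step drawn here, read from left to right, is a 1,3-dipolar cycloaddition of a nitrile sulfide to a cyano group. Two bonds form: C7-N6 and S4-C8. The product as drawn holds a ring of five atoms.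

What do we need to ask of this step? Where on the path does the saddle point lie? Which partner gives electrons? What does it cost to bend each partner into shape? How high is the climb, and where does the step end?

The optimised structure of the saddle point has lengths of 2.38 Å for C7-N6 and 2.41 Å for S4-C8 at the transition state. For comparison we write down C7-N6 at 1.38 Å at the product end of the path and S4-C8 at 1.73 Å. How far has each new bond come? The charges are IAO charges and the bond orders are of Wiberg's kind, in the IAO basis, at B3LYP-D3(BJ)/def2-SVP. Then C7-N6 stands at 11% of its change in bond order at the transition state, and S4-C8 stands at 22% of its change in bond order. On average the two forming bonds stand at 17% of their change in bond order, and the transition state is early. The two triple bonds of the drawing show a bond order of 2.34 for C7-N2 at the transition state and a bond order of 2.60 for N6-C8.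

Now for the electrons. Partner A has given up 0.27 e of charge at the transition state, and partner B has taken up 0.27 e of charge at the transition state. On the frontier orbitals, the gap from the HOMO of partner B to the LUMO of partner A at B3LYP-D3(BJ)/def2-SVP, 9.0 eV, is larger than the gap from the HOMO of partner A to the LUMO of partner B at B3LYP-D3(BJ)/def2-SVP, 4.4 eV.

Next we turn to energies. The setting, unless another is named: electronic energy, ωB97M-V/def2-TZVP//B3LYP-D3(BJ)/def2-SVP, the gas phase, with a barrier measured from the separated molecules. What does the bending cost each partner? Here the electronic distortion energy of partner A at B3LYP-D3(BJ)/def2-SVP in the gas phase, 10.6 kcal/mol, is larger than that of partner B, 6.3 kcal/mol. Against that cost stands an electronic interaction energy of -23.3 kcal/mol between the two distorted partners at the transition state at B3LYP-D3(BJ)/def2-SVP in the gas phase.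

How high is the climb? The calculation gives a barrier that comes to -1.6 kcal/mol above the separated molecules, in electronic energy at ωB97M-V/def2-TZVP//B3LYP-D3(BJ)/def2-SVP in the gas phase. Beside it stands a barrier that comes to 4.8 kcal/mol above the complex of the two partners, in electronic energy at ωB97M-V/def2-TZVP//B3LYP-D3(BJ)/def2-SVP in the gas phase. The separated molecules first bind to a complex that lies 6.4 kcal/mol below them; the saddle point lies above that complex and below the separated molecules: hence the minus sign.

Where does the step end? The path closes the ring with a reaction energy of -65.5 kcal/mol between the separate, relaxed molecules of the two sides, in electronic energy at ωB97M-V/def2-TZVP//B3LYP-D3(BJ)/def2-SVP in the gas phase.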